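`O=[c:8]1[o:1][n:7][c:3](-[c:4]2ccoc2)[o:5]1>>O=[C:8]=[O:1].c1c[c:4]([N:7]=[C:3]=[O:5])co1`

`O=[c:8]1[o:1][n:7][c:3](-[c:4]2ccccn2)[o:5]1>>O=[C:8]=[O:1].c1cc[c:4]([N:7]=[C:3]=[O:5])nc1`

One class holds both reactions shown: taken from left to right as drawn, either one is a loss of carbon dioxide from a dioxazolone to an isocyanate (the Lossen type).

The single change between the two structures is the group on C3: a 3-furyl group in the 3-furyl member, a 2-pyridyl group in the 2-pyridyl member. On the left-hand side of each reaction stands one molecule, built on a five-membered dioxazolone ring. On the right-hand side stand two molecules, carbon dioxide and an isocyanate. The dioxazolone ring runs C3, N7, O1, C8, O5 and back to C3. Carbon dioxide holds C8 and O1, and the isocyanate holds C4, N7, C3 and O5. In both members C4-N7 is a new bond on the right-hand side. C4-C3, N7-O1 and C8-O5 break. C3-O5 rises to a double bond, and O1-C8 rises to a double bond. The changed group is bonded through its ring carbon C4, so it sits on an atom whose bonds change: it stands on C3 on the left-hand side and on N7 on the right-hand side. In the 2-pyridyl member the ring nitrogen is bonded directly to C4, next to that atom. In the 3-furyl member the ring oxygen lies further off, two bonds from C4.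

Reaction energies are ranked with their signs, the more negative being the lower, and not ranked at 1.0 kcal/mol or less apart; the same structures, those optimised in the gas phase, are used in both media; both reaction energies are defined alike: the difference between the separate, relaxed molecules of the two sides, with the left-hand side subtracted; only the medium changes; the reaction energies stay electronic and at B3LYP-D3(BJ)/def2-SVP.

In the gas phase the 3-furyl member shows a reaction energy of -38.7 kcal/mol, the 2-pyridyl member one of -47.1 kcal/mol, so that the 2-pyridyl member lies 8.4 kcal/mol lower.

For the reaction energy in a conductor-like polarizable continuum model of acetonitrile the calculation returns -37.5 kcal/mol for the 3-furyl member and -44.9 kcal/mol for the 2-pyridyl member; the two differ by 7.4 kcal/mol, with the 2-pyridyl member the lower.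

The difference, the 2-pyridyl member's reaction energy less the 3-furyl member's, is what a formal exchange would cost or give: the 2-pyridyl member's reaction forwards together with the 3-furyl member's backwards.

The 3-furyl member's reaction energy shifts by +1.2 kcal/mol between the gas phase and the conductor-like model of acetonitrile; the 2-pyridyl member's shifts by +2.2 kcal/mol; the difference between the two changes by 1.0 kcal/mol, from -8.4 kcal/mol to -7.4 kcal/mol.

For 269 pairs from 190 reactions of the class, signs aside, the median is 1.1 kcal/mol for a reaction energy's shift and 0.2 kcal/mol for a difference's change, and 0.5 kcal/mol bounds the change in eight pairs out of ten; for the 104 pairs that can be ranked in the gas phase, the ranking in the conductor-like model of acetonitrile is the same in 96, reversed in none and too close to call in 8; this pair was itself counted.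

If a further pair from the class is to be judged, take the difference in the conductor-like model of acetonitrile to be its value in the gas phase: within 0.5 kcal/mol of that value eight times out of ten; of the 104 ranked pairs the ranking survives in 96; for a single reaction energy the median shift is 1.1 kcal/mol, two times the difference's 0.2 kcal/mol or more; what is measured is the change of medium, not the error of the continuum model.

The rule, applied to this pair, misses by 1.0 kcal/mol, outside the 0.5 kcal/mol allowed; and the 2-pyridyl member keeps the lower reaction energy from the gas phase to the conductor-like model of acetonitrile.

How often such an estimate holds was counted on some computed cases of the class; for further cases it may hold less often.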